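`C[Si](C)(C)C[C:6](=O)[O:3]/[CH:8]=[N:4]/C`

What does it take to form N4-C6 and break O3-C6 in `C[Si](C)(C)C[C:6](=O)[O:3]/[CH:8]=[N:4]/C>>C[Si](C)(C)C[C:6](=O)[N:4](C)[CH:8]=[O:3]`?

As drawn, from left to right, this step is a Mumm rearrangement.

Let us start with those two bonds. N4-C6 is the new bond on the product side, and O3-C6 is the bond that is gone. Each side of the arrow holds a single open-chain molecule, and the two are isomers: every atom on the left appears again on the right.

On the left, C6 is a carbonyl carbon bearing a trimethylsilylmethyl group, and a single bond joins it to O3. O3 is the link to C8, a carbon with one hydrogen, and a double bond joins C8 to N4. N4 bears a methyl group and has no bond to C6 on this side. The reacting atoms thus form a chain, C6, O3, C8, N4, and the new bond joins the two ends of that chain.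

On the right stands an imide, in which N4 bears the methyl group and two carbonyl groups, one at C6 and one at C8. O3 is now the carbonyl oxygen at C8 and has no bond to C6. In the same step, C8-O3 rises to a double bond and C8-N4 drops to a single bond.

The geometries, the harmonic frequencies and the energies all come from one level, B3LYP-D3(BJ)/def2-SVP in the gas phase; throughout this class one molecule becomes another; a reaction energy here is the product side's energy less the reactant side's, taken between the reactant and the product, each at its lowest located minimum. In electronic energy the reaction energy is -20.5 kcal/mol, with zero-point energy -19.5 kcal/mol: this step's correction comes to +1.0 kcal/mol. Zero-point energy is what vibrations hold even at absolute zero; the number of molecules stays the same, so no free motion is traded for vibration: the correction comes from vibrations that have grown stiffer or softer. Whatever the class, over 14,077 computed steps in which one molecule becomes another, the largest with 26 non-hydrogen atoms, the corrections have their median at 0.0 kcal/mol; -0.9 kcal/mol to +1.8 kcal/mol holds four in five; without a class to go by, the estimate is the electronic reaction energy itself, give or take 1.8 kcal/mol. Counting this class alone, 147 steps give a median correction of +0.9 kcal/mol, four in five between +0.4 kcal/mol and +1.1 kcal/mol; the step told here stands inside that range. The class's rule gives a further step's reaction energy with zero-point energy as its electronic reaction energy plus 0.9 kcal/mol, give or take 0.5 kcal/mol, that range's farthest reach from its median; a margin here is on the correction alone, not on the reaction energy's own accuracy. Here the rule by the count of molecules leaves -20.5 kcal/mol as it stands, and the calculation gives -19.5 kcal/mol: a gap of 1.0 kcal/mol, inside that rule's margin of 1.8 kcal/mol. By the class's median, -20.5 kcal/mol plus 0.9 kcal/mol, the estimate for this step is -19.6 kcal/mol: a gap of 0.1 kcal/mol to the computed -19.5 kcal/mol, inside the class's margin of 0.5 kcal/mol; of the two the class's rule lands nearer.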